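`CC(C)/[CH:3]=[S+:8]/[O-:6].COC[C:7](C)=[CH2:5]`

In one reactant, C3 carries a hydrogen and an isopropyl group and is double-bonded to S8, which bears a formal positive charge and the formally negative oxygen O6. In the other, C5 is a terminal methylene, double-bonded to C7, which carries a methyl and a methoxymethyl group. The step as drawn is `CC(C)/[CH:3]=[S+:8]/[O-:6].COC[C:7](C)=[CH2:5]>>COC[C@:7]1(C)[C@@H:3](C(C)C)[S:8][O:6][CH2:5]1`. C3-C7 and O6-C5 are the two bonds that form, closing a five-membered ring of C3, S8, O6, C5 and C7, while C3-S8 and C7-C5 each drop to a single bond. The step drawn here, read from left to right, is a 1,3-dipolar cycloaddition of a sulfine (a thiocarbonyl oxide) to an alkene.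

The forecaster reasoned that bonding to a carbon turning quaternary would make the barrier harder to cross. The forecaster thought the alkene only mildly electron rich and the sulfine a modest dipole. For the energy of the whole step, the forecaster reasoned that two new sigma bonds in place of two pi bonds should release much energy. The forecaster argued that the weak sulfur-oxygen single bond should give some of that back. The quaternary carbon beside the isopropyl-bearing carbon should do the same.

What follows is electronic energy at ωB97M-V/def2-TZVP on geometries from B3LYP-D3(BJ)/def2-SVP in the gas phase wherever nothing else is named, with each barrier counted from the separated molecules. The calculation arrives at a barrier of 22.2 kcal/mol in electronic energy above the separated molecules at ωB97M-V/def2-TZVP//B3LYP-D3(BJ)/def2-SVP in the gas phase. The blind forecast of 21.0 kcal/mol for the barrier in electronic energy above the separated molecules at ωB97M-V/def2-TZVP//B3LYP-D3(BJ)/def2-SVP in the gas phase lies 1.2 kcal/mol under the calculated value and counts as a hit.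

Other kinds of energy give other numbers for this same saddle point. Zero-point energy brings a barrier of 23.8 kcal/mol in electronic energy with zero-point energy above the separated molecules at ωB97M-V/def2-TZVP//B3LYP-D3(BJ)/def2-SVP in the gas phase. Enthalpy comes to a barrier of 23.1 kcal/mol in enthalpy above the separated molecules at ωB97M-V/def2-TZVP//B3LYP-D3(BJ)/def2-SVP in the gas phase. The harmonic treatment of free energy yields a barrier of 37.5 kcal/mol in free energy (harmonic, 1 atm) above the separated molecules at ωB97M-V/def2-TZVP//B3LYP-D3(BJ)/def2-SVP in the gas phase. With the low modes treated after Grimme, the figure becomes a barrier of 38.0 kcal/mol in free energy (low modes after Grimme, 1 atm) above the separated molecules at ωB97M-V/def2-TZVP//B3LYP-D3(BJ)/def2-SVP in the gas phase. The standard state of a free energy for dissolved molecules is a fixed concentration of each species, the reference at which its free energy is quoted. On that footing the harmonic treatment has a barrier of 35.6 kcal/mol in free energy (harmonic, 1 M) above the separated molecules at ωB97M-V/def2-TZVP//B3LYP-D3(BJ)/def2-SVP in the gas phase. The Grimme treatment has a barrier of 36.2 kcal/mol in free energy (low modes after Grimme, 1 M) above the separated molecules at ωB97M-V/def2-TZVP//B3LYP-D3(BJ)/def2-SVP in the gas phase.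

The count can also start at the reactant end of the path, where the two partners sit as a complex. From there the saddle point stands at a barrier of 27.5 kcal/mol in electronic energy above the complex of the two partners at ωB97M-V/def2-TZVP//B3LYP-D3(BJ)/def2-SVP in the gas phase. The same zero, taken in free energy, gives a barrier of 30.0 kcal/mol in free energy (low modes after Grimme, 1 M) above the complex of the two partners at ωB97M-V/def2-TZVP//B3LYP-D3(BJ)/def2-SVP in the gas phase. Counted from the complex of the two partners the barrier in electronic energy at B3LYP-D3(BJ)/def2-SVP in the gas phase is 8.6 kcal/mol higher than counted from the separated molecules. Keep basis-set superposition in mind: with a double-zeta basis, partners that sit close use each other's basis functions, so the complex and the saddle point both come out a few kcal/mol too low relative to the separated molecules.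

The step leads to the ring `COC[C@@]1(C)COS[C@@H]1C(C)C`. The calculation finds a -33.7 kcal/mol reaction energy in electronic energy between the separate, relaxed molecules of the two sides at ωB97M-V/def2-TZVP//B3LYP-D3(BJ)/def2-SVP in the gas phase. The blind forecast of -30.0 kcal/mol for the reaction energy in electronic energy between the separate, relaxed molecules of the two sides at ωB97M-V/def2-TZVP//B3LYP-D3(BJ)/def2-SVP in the gas phase lies 3.7 kcal/mol over the calculated value. The path has a -26.2 kcal/mol reaction energy in electronic energy between the minima at the two ends of the path at ωB97M-V/def2-TZVP//B3LYP-D3(BJ)/def2-SVP in the gas phase. The same path shows a -31.3 kcal/mol reaction energy in electronic energy between the minima at the two ends of the path at B3LYP-D3(BJ)/def2-SVP in the gas phase.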